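`COC(=O)C[S@@:9]([CH2:7][C:1](C)=[CH2:5])=[N:3]C(C)=O`

The bonds to be made and broken are C5-N3, which forms, and C7-S9, which breaks, in the reaction `COC(=O)C[S@@:9]([CH2:7][C:1](C)=[CH2:5])=[N:3]C(C)=O>>COC(=O)C[S:9][N:3](C(C)=O)[CH2:5][C:1](C)=[CH2:7]`. The step drawn here, read from left to right, is a [2,3] rearrangement of an allyl sulfilimine to an N-allyl sulfenamide. On the left stands a single open-chain molecule, a sulfilimine with no formal charge as drawn. Its sulfur, S9, is the one stereocentre of the drawing, and a methoxycarbonylmethyl group is attached to it. N3 bears an acetyl group. The allyl unit runs from the methylene C7, through C1, to the terminal methylene C5, and C1 carries a methyl group. On the right stands again a single open-chain molecule, a sulfenamide with no formal charge as drawn and with no stereocentre. The sulfur-nitrogen bond, drawn double on the left, is drawn single on the right, and sulfur is two-connected there. N3 has become a three-connected amide nitrogen, and the allyl unit now hangs on it through the carbon that was terminal on the left. C5-C1 drops to a single bond. C1-C7 rises to a double bond, and C7 is the terminal methylene of the product. In this class one molecule becomes another; a reaction energy here is the product side's energy less the reactant side's, taken between the reactant and the product, each at its lowest located minimum; the geometries, the harmonic frequencies and the energies all come from one level, B3LYP-D3(BJ)/def2-SVP in the gas phase. The electronic reaction energy of this step, -28.0 kcal/mol, becomes -27.1 kcal/mol with zero-point energy: the correction amounts to +0.9 kcal/mol. The correction is a change in zero-point energy, the energy that every vibration keeps even at absolute zero: as many molecules leave as entered, and what changes is how stiff the vibrations are. Over all 17,607 computed steps in which one molecule becomes another, whatever their class, none larger than 26 non-hydrogen atoms, the median correction is 0.0 kcal/mol, four in five from -0.9 kcal/mol to +1.9 kcal/mol; where no class is known, the rule by the count of molecules adds nothing to the electronic reaction energy; keep a margin of 1.9 kcal/mol. Within the class, over 70 counted steps, the correction has its median at +1.1 kcal/mol; +0.6 kcal/mol to +1.3 kcal/mol holds four of five; this step's own correction lies inside that range. Knowing the class sharpens the estimate: add 1.1 kcal/mol to the electronic reaction energy of a further step to reach the one with zero-point energy, margin 0.5 kcal/mol, and at least four in five of the counted corrections lie that near the median; what the margin covers is the correction's spread, not the error of a reaction energy. On this step the rule by the count of molecules adds nothing: -28.0 kcal/mol against -27.1 kcal/mol computed, 0.9 kcal/mol apart, inside the count's margin of 1.9 kcal/mol. The class's rule on this step: -28.0 kcal/mol plus 1.1 kcal/mol gives -26.9 kcal/mol, which lies 0.2 kcal/mol from the computed -27.1 kcal/mol, inside the class's margin of 0.5 kcal/mol; the nearer estimate is the class's. Oxidised sulfur needs a larger basis than def2-SVP. On the same geometries the more reliable ωB97M-V/def2-TZVP gives this step an electronic reaction energy of -20.7 kcal/mol.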